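`[H]/N=[C:3](/[CH:2]=[C:6](C)C)[NH:4]N`

Let us start at the board with the bonds. N4-C6 forms and N4-C3 breaks: the hydrazinyl nitrogen N4 leaves the imine carbon C3 and lands on C6, the carbon that carries the two methyl groups. We write the whole step as `[H]/N=[C:3](/[CH:2]=[C:6](C)C)[NH:4]N>>C[C:6](C)([CH:2]=[C:3]=N)[NH:4]N`.

In the reactant `[H]/N=[C:3](/[CH:2]=[C:6](C)C)[NH:4]N`, N4 is attached to C3, C3 is attached to C2, and C2 is double-bonded to C6. In the product `C[C:6](C)([CH:2]=[C:3]=N)[NH:4]N`, N4 is attached to C6, which now has four single bonds. Between these two drawings C6-C2 drops to a single bond. Next to it, C3-C2 rises to a double bond, so C3 ends up with a double bond on either side, one to C2 and one to its nitrogen. N4 keeps its hydrogen and its amino group throughout; nothing else in the molecule is touched.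

What does the saddle point look like? N4 has to be in contact with both C3 and C6 while C2 bridges the two carbons, and so the reacting atoms N4, C3, C2 and C6 form a ring of four atoms at the transition state.

Now we need energies, and that means we need a convention. For everything we write from now on, barriers are counted from the minimum at the reactant end of the path; unless something else is named they are given in electronic energy, in the gas phase, at B3LYP-D3(BJ)/def2-SVP. The saddle point and the minima on both sides of it were optimised at that level, and each of the other levels is a single point on those structures.

The questions we leave open on the board are these. How high is the barrier for moving N4 across? What does each of the other levels make of it? And how does the product compare with the reactant in energy?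

We take the barrier as the opening entry, level by level: the barrier in electronic energy above the minimum at the reactant end of the path in the gas phase, always with the saddle point and the minima on both sides as optimised at B3LYP-D3(BJ)/def2-SVP, comes to 60.9 kcal/mol at B3LYP-D3(BJ)/def2-SVP, 61.9 kcal/mol at B3LYP/def2-SVP, 62.5 kcal/mol at M06-2X/def2-TZVP and 60.8 kcal/mol at ωB97M-V/def2-TZVP.

The reaction energies get their own corner of the board. At the geometry's own level the step has a reaction energy of 18.5 kcal/mol in electronic energy between the minima at the two ends of the path at B3LYP-D3(BJ)/def2-SVP in the gas phase. The dispersion-free variant yields a reaction energy of 19.1 kcal/mol in electronic energy between the minima at the two ends of the path at B3LYP/def2-SVP//B3LYP-D3(BJ)/def2-SVP in the gas phase. Next in line we write a reaction energy of 14.9 kcal/mol in electronic energy between the minima at the two ends of the path at M06-2X/def2-TZVP//B3LYP-D3(BJ)/def2-SVP in the gas phase. The last entry in this corner is a reaction energy of 15.2 kcal/mol in electronic energy between the minima at the two ends of the path at ωB97M-V/def2-TZVP//B3LYP-D3(BJ)/def2-SVP in the gas phase.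

Finally the shifts of the barrier against the geometry's own level, in the same order of levels. To begin, in electronic energy in the gas phase, the change from B3LYP-D3(BJ)/def2-SVP to B3LYP/def2-SVP//B3LYP-D3(BJ)/def2-SVP moves the barrier, counted from the minimum at the reactant end of the path, by 1.0 kcal/mol, which counts as about the same. Then, in electronic energy in the gas phase, the change from B3LYP-D3(BJ)/def2-SVP to M06-2X/def2-TZVP//B3LYP-D3(BJ)/def2-SVP raises the barrier, counted from the minimum at the reactant end of the path, by 1.6 kcal/mol. And to close the list, in electronic energy in the gas phase, the change from B3LYP-D3(BJ)/def2-SVP to ωB97M-V/def2-TZVP//B3LYP-D3(BJ)/def2-SVP moves the barrier, counted from the minimum at the reactant end of the path, by 0.1 kcal/mol, which counts as about the same.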